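Let us look first at what sits around the reacting atoms in `O=C(Nc1ccc(F)cc1F)OCC[C@H]1COC(=O)[C:5]1=[CH2:3].C[N:9](C)[CH2:7]>>C[N:9](C)[CH2:7][CH2:3][C:5]1C(=O)OC[C@@H]1CCOC(=O)Nc1ccc(F)cc1F`. In the substrate, C3 is a methylene carbon with two hydrogens, doubly bonded to C5. C5 is bonded to the carbonyl carbon of the lactone on one side. On its other side stands a ring carbon that bears a two-carbon chain, and this chain runs out to a carbamate with a difluorophenyl group on its nitrogen. The lactone ring has five members. In the radical partner, the unpaired electron sits on C7, and C7 is bonded to N9, which carries two methyl groups. OrbMol v2, a neural network potential, gave the structures and energies.

Which bonds have to change? C3-C7 forms, and C3-C5 drops to a single bond. On the right of the arrow, C5 bears the unpaired electron.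

The reaction is an addition of a carbon radical to the methylene end of an alkene that bears a carbonyl group.

What should we look for from these structures? The forecaster reasoned that the lone pair on N9 would make the radical a strong donor. The forecaster expected the carbonyl group to leave the alkene electron-poor. Attack at C3 should put the unpaired electron on C5, where the ester group would delocalise it. Partial charge transfer from the amine fragment to the lactone should ease the transition state. The forecaster judged that this polar match and a strongly exothermic step would give an early transition state with C3-C7 long. It also reasoned that stiffening soft intermolecular modes should add some free energy to the electronic barrier.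

Now the geometry at the saddle point. The optimised structure has C3-C7 at 2.40 Å at the transition state, beside C3-C5 at 1.35 Å and N9-C7 at 1.36 Å. The forecast of 2.39 Å for C3-C7 came out 0.01 Å too short, which counts as a hit. For comparison, we write up C3-C5 at 1.32 Å at the reactant end of the path, next to N9-C7 at 1.38 Å. The other side of the board carries C3-C7 at 1.55 Å at the product end of the path, with C3-C5 at 1.47 Å and N9-C7 at 1.45 Å.

How high is the climb? Let us fix our terms: read free energy (Grimme, 1 atm), gas phase, counted from the complex of the two partners, unless said otherwise. For this step the calculation gives a 4.9 kcal/mol barrier. Only one starting conformer was followed. The blind forecast of 6.0 kcal/mol for the barrier came out 1.1 kcal/mol too high, which counts as a hit. Finally, we write down a -17.7 kcal/mol reaction energy, between the minima at the two ends of the path. The potential imitates ωB97M-V/def2-TZVPD.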